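Rings first. Case A, `c1(C)c[c:4](c(cc1Cl)S(=O)(=[O:1])N1CCC[C@H]1C([OH:3])=O)[NH:6][C:7]([c:2]1ccccc1)=[O:5]`, joins a phenyl ring through an amide to a benzene ring, and that benzene ring carries a sulfonyl group leading to the nitrogen of a pyrrolidine ring with a carboxylic acid on its neighbouring carbon. Case B, `O(C(Cc1n[c:15]([nH:13]n1)[NH:10][C:11](=[O:14])[c:16]1ccc(c[cH:9]1)Br)=O)CC`, joins a benzene ring, with bromine opposite C16, through an amide to a triazole ring, whose far carbon holds a methylene arm ending in an ethyl ester.

Each shows a rotation about the bond from carbon to nitrogen of an N-aryl amide. Which of them is harder to turn, you ask? Both geometries and energies are those of OrbMol v2, which is a neural network potential.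

Alike at the moving part: N6 and N10 each hold a hydrogen and a ring carbon, and C7 and C11 each hold a carbonyl oxygen and a benzene ring. Different there: the carbon beside C4 bears the sulfonyl group, which owns O1, and the acid on the pyrrolidine owns O3, while the ring nitrogen beside C15 bears H13.

The zero is the first minimum, with gas-phase electronic energy. The calculation shows a 13.8 kcal/mol barrier for case A and an 18.9 kcal/mol barrier for case B. A single starting conformer stands behind each barrier.

Take case A through its turn. C4 and H6 of case A trade places: C4 is on the side of O5 before the turn, H6 after the turn. Before the turn C7-N6 of case A is 1.37 Å, at the transition state 1.43 Å, after the turn 1.37 Å. At the transition state H6···O1 of case A comes to 2.0 Å; it is 2.0 Å before the turn and 3.0 Å after the turn. The distance H6···O3 of case A reads 2.9 Å in the transition structure, against 3.5 Å before the turn and 2.0 Å after the turn. A turn about C4-N6 of case A comes with the motion. A turn about C7-C2 of case A comes with the motion. The end of case A lies 6.2 kcal/mol above the start.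

OrbMol v2 approximates ωB97M-V/def2-TZVPD.

Now case B, through the same points. Before the turn C15 of case B stands on the side of O14, and after the turn H10 does. At the transition state C15 and H10 of case B straddle the carbonyl plane and lean toward O14. The dihedral angle O14-C11-N10-H10 of case B reads 74° at the saddle, against about -170° before the turn and about 0° after the turn. The dihedral angle O14-C11-N10-C15 of case B reads -57° in the transition structure, against about 0° before the turn and about -150° after the turn. Before the turn C11-N10 of case B is 1.37 Å, at the transition state 1.46 Å, after the turn 1.39 Å. The total of the bond angles around N10 of case B reads about 340° at the saddle, against 360° before the turn and 353° after the turn. C11-O14 of case B moves from 1.22 Å through 1.20 Å at the saddle point to 1.21 Å. The contact H13···O14 of case B moves from 2.1 Å through 4.4 Å in the transition structure to 4.9 Å. The twist about C11-C16 (zero when flat) of case B is about 30° before the turn, about 10° in the transition structure and about 30° after the turn. C15-N10 of case B turns as well on the way. A turn about C11-C16 of case B comes with the motion.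

Each molecule has a single located saddle point here, and others may exist.

Counted from the start, the final form of case B is 9.0 kcal/mol higher. The same profile holds a return barrier of case B of 9.9 kcal/mol.

Case B has the higher barrier, 5.1 kcal/mol above that of case A.

Keep the whole drawings in view when you read that: case A carries chlorine, a methyl group and the pyrrolidine acid, and case B carries bromine and the ester.

These molecules differ in more than the groups next to the axis.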